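What happens to the atoms in `CC(=O)c1ccc([C:9](=[CH2:4])[CH2:5][Se@@:1](C)=[O:8])cc1>>CC(=O)c1ccc([C:9]([CH2:4][O:8][Se:1]C)=[CH2:5])cc1`, and how high is the barrier of this step?

Let us begin with what the drawing shows at the reacting atoms. Se1 carries a methyl group, is double-bonded to O8, and is joined by a single bond to the methylene carbon C5. C5 is bonded to C9, and C9 bears two further partners: a benzene ring with an acetyl group at its para position, and the terminal methylene carbon C4, attached by a double bond. The reactant is drawn with a defined configuration at Se1. The step drawn here, read from left to right, is a [2,3]-sigmatropic rearrangement of an allylic sulfoxide or selenoxide (the Mislow-Evans type).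

Now take the bonds one at a time. C4-O8 forms, joining the terminal methylene carbon to the oxygen. C5-Se1 breaks, which detaches the selenium from the carbon that held it in the reactant. C9-C5 rises to a double bond, and C5 becomes the methylene end of the new alkene. C4-C9 drops to a single bond. Se1-O8 drops to a single bond too. In the product, O8 bridges C4 and Se1, and Se1 holds two single bonds, one to O8 and one to the methyl carbon, with no configuration drawn there. At the saddle point, the reacting atoms Se1, O8, C4, C9 and C5 form a ring of five atoms.

Each barrier stands above the reactant at its lowest located minimum; the structures are the gas-phase ones throughout, and a solvent model is laid on them in single-point calculations; the level is B3LYP-D3(BJ)/def2-SVP throughout, and the kind of energy is electronic. For this step a barrier of 10.5 kcal/mol in the gas phase stands beside one of 12.3 kcal/mol in a conductor-like polarizable continuum model of acetonitrile; the shift with the change of medium is +1.8 kcal/mol. Across the 157 steps counted in this class, eight of ten shifts lie from +1.9 kcal/mol to +3.4 kcal/mol, around a median of +2.8 kcal/mol; this step is one of the counted; it lies below that span. If a further step of this class is in question, its barrier in the gas phase plus 2.8 kcal/mol stands for the one in the conductor-like model of acetonitrile; the margin on that is 0.9 kcal/mol, the farthest that the span runs from its median; the margin takes up the spread of the shift: how near a continuum model comes to a real solvent is another matter. With this step's own numbers the rule reads 10.5 kcal/mol plus 2.8 kcal/mol, or 13.3 kcal/mol, and the calculation in the conductor-like model of acetonitrile has 12.3 kcal/mol; the two lie 1.0 kcal/mol apart, outside the margin; without the 2.8 kcal/mol of the rule the gap is 1.8 kcal/mol.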